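Note to self: this one is about what "the barrier" even means. In `c1ccc(-[c:7]2[cH:2][cH:1][cH:6]o2)cc1` the phenyl group sits on C7, and C6 at the other side of the ring oxygen carries a hydrogen. In `N#C/[CH:5]=[CH:9]/Cl` the cyano group sits on C5 and the chlorine on C9. Two bonds form, C7-C5 and C6-C9. C2-C1 rises to a double bond, while C7-C2, C1-C6 and C5-C9 each drop to a single bond. The ring oxygen ends up as a bridge between C7 and C6. At the transition state the reacting atoms form a ring of six atoms, on the endo path.

From the structures one would expect the cyano group to lower the empty orbital of the alkene and speed the reaction. The chlorine should add little activation. The forecaster reasoned that the furan would be a poor diene because giving up its aromatic character would cost energy. The forecaster argued that the new sigma bonds would outweigh the pi bonds lost, and that the reaction energy would end up moderately negative. It thought the phenyl group would lose conjugation with the furan and take something off the energy released.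

How high is the step, then? Barriers are counted from the separated molecules; unless something else is named they are given in electronic energy, in the gas phase, at ωB97M-V/def2-TZVP//B3LYP-D3(BJ)/def2-SVP. The calculation gives a barrier of 18.3 kcal/mol in electronic energy above the separated molecules at ωB97M-V/def2-TZVP//B3LYP-D3(BJ)/def2-SVP in the gas phase. On the height of the climb: the blind forecast of 18.0 kcal/mol for the barrier in electronic energy above the separated molecules at ωB97M-V/def2-TZVP//B3LYP-D3(BJ)/def2-SVP in the gas phase was 0.3 kcal/mol too low, which counts as a hit. For the overall step, the computed result is a reaction energy of -13.5 kcal/mol in electronic energy between the separate, relaxed molecules of the two sides at ωB97M-V/def2-TZVP//B3LYP-D3(BJ)/def2-SVP in the gas phase. The blind forecast of -14.0 kcal/mol for the reaction energy in electronic energy between the separate, relaxed molecules of the two sides at ωB97M-V/def2-TZVP//B3LYP-D3(BJ)/def2-SVP in the gas phase was 0.5 kcal/mol too low, which counts as a hit.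

Where does the count start? Two zeros are on offer here. Taken from the complex that the two partners form, the saddle point comes with a barrier of 25.3 kcal/mol in electronic energy above the complex of the two partners at ωB97M-V/def2-TZVP//B3LYP-D3(BJ)/def2-SVP in the gas phase. Counted from the complex of the two partners the barrier in electronic energy at B3LYP-D3(BJ)/def2-SVP in the gas phase is 8.6 kcal/mol higher than counted from the separated molecules. Keep basis-set superposition in mind: with a double-zeta basis, partners that sit close use each other's basis functions, so the complex and the saddle point both come out a few kcal/mol too low relative to the separated molecules.

Next question: the method, with the geometries left untouched. With the saddle point and the minima on both sides kept as optimised at B3LYP-D3(BJ)/def2-SVP, the barrier in electronic energy above the separated molecules in the gas phase comes to 15.3 kcal/mol at B3LYP-D3(BJ)/def2-SVP, 13.6 kcal/mol at B3LYP-D3(BJ)/6-31G(d), 15.7 kcal/mol at M06-2X/6-31G(d), 17.9 kcal/mol at ωB97X-D/6-311+G(d,p) and 18.3 kcal/mol at ωB97M-V/def2-TZVP. Taking the shifts one at a time, set against B3LYP-D3(BJ)/def2-SVP, B3LYP-D3(BJ)/6-31G(d)//B3LYP-D3(BJ)/def2-SVP lowers the barrier, counted from the separated molecules, by 1.7 kcal/mol, both in electronic energy in the gas phase. Next in the comparison, set against B3LYP-D3(BJ)/def2-SVP, M06-2X/6-31G(d)//B3LYP-D3(BJ)/def2-SVP moves the barrier, counted from the separated molecules, by 0.4 kcal/mol, which counts as about the same, both in electronic energy in the gas phase. The third entry: set against B3LYP-D3(BJ)/def2-SVP, ωB97X-D/6-311+G(d,p)//B3LYP-D3(BJ)/def2-SVP raises the barrier, counted from the separated molecules, by 2.5 kcal/mol, both in electronic energy in the gas phase.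

Solvent comes last, two continuum models for each of two media. Going from the gas phase to a conductor-like polarizable continuum model of acetonitrile at B3LYP-D3(BJ)/def2-SVP, in electronic energy, moves the barrier, counted from the separated molecules, by 0.4 kcal/mol, which counts as about the same, and going from the gas phase to the SMD (solvation model based on density) continuum model of acetonitrile at B3LYP-D3(BJ)/def2-SVP, in electronic energy, moves the barrier, counted from the separated molecules, by 0.7 kcal/mol, which counts as about the same. Going from the gas phase to a conductor-like polarizable continuum model of toluene at B3LYP-D3(BJ)/def2-SVP, in electronic energy, moves the barrier, counted from the separated molecules, by 0.2 kcal/mol, which counts as about the same, and going from the gas phase to the SMD (solvation model based on density) continuum model of toluene at B3LYP-D3(BJ)/def2-SVP, in electronic energy, moves the barrier, counted from the separated molecules, by 0.0 kcal/mol, which counts as about the same.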